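In `C[C@@]1(C(F)(F)F)C[C@H:4]2[C:1](=O)[O:3][C@@H:7]1[CH:2]=[CH:6]2>>O=[C:1]=[O:3].C[C@@]1(C(F)(F)F)C[CH:4]=[CH:6][CH:2]=[CH:7]1`, the bridgehead C7 carries the ring oxygen O3 and stands next to a quaternary carbon bearing a methyl group and a trifluoromethyl group.

As drawn, from left to right, this step is a retro-Diels-Alder loss of carbon dioxide from the bicyclic adduct of a 2-pyrone and an alkene.

The other bridgehead, C4, carries the carbonyl carbon C1 and a ring methylene group, which links it to that quaternary carbon. Each bridgehead also bears one hydrogen. C2 and C6 share the carbon-carbon double bond of the reactant, and each bears one hydrogen; C2 is bonded to C7, and C6 to C4. Three two-atom bridges therefore join C4 and C7: C1 with O3, C2 with C6, and the methylene group with the quaternary carbon. The lactone bridge is lost when C4-C1 and C7-O3 break. C1 and O3 leave as carbon dioxide, in which O3-C1 rises to a double bond. In the remaining six-membered carbon ring, C4-C6 and C2-C7 each rise to a double bond, while C6-C2 drops to a single bond. C4 and C7 now each bear one hydrogen and one double bond.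

The geometries come from B3LYP-D3(BJ)/def2-SVP; the barriers, electronic energies in the gas phase, count from the reactant at its lowest located minimum. The barrier of this step: 32.7 kcal/mol at B3LYP/def2-SVP; 32.4 kcal/mol at B3LYP-D3(BJ)/def2-SVP; the move, -0.3 kcal/mol. The 244 steps of its class computed alike show -0.3 kcal/mol in the median for that change, eight of ten between -0.7 kcal/mol and +0.2 kcal/mol: this step lies inside that span. In the median the class hardly moves, by -0.3 kcal/mol: what matters is the allowance; what carries over to a next step computed alike is the barrier at B3LYP/def2-SVP plus the class's median, with an allowance of 0.5 kcal/mol, as an estimate of the barrier at B3LYP-D3(BJ)/def2-SVP: the sum lay that near in eight of ten or more of the steps counted. This step's own barriers, 32.7 kcal/mol at B3LYP/def2-SVP and 32.4 kcal/mol at B3LYP-D3(BJ)/def2-SVP, differ by 0.3 kcal/mol; the class's median added gives a sum of 32.4 kcal/mol, 0.0 kcal/mol away: within the allowance. None of the 244 steps counted is this step.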